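`C[N+:6]([C-:7](c1ccoc1)[CH:2]=[CH2:9])=[CH2:3]`

Question: how high is the barrier of the step discussed here, and how does that number depend on where the count starts and on the level of theory?

In the reactant, N6 carries a methyl group and two further carbon neighbours. One of these is C3, a methylene end joined to N6 by a double bond. The other is C7, which bears a furan ring and a vinyl group, the vinyl group being C2 with its methylene end C9. The formal positive charge stands on N6 and the formal negative charge on C7.

The step as drawn is `C[N+:6]([C-:7](c1ccoc1)[CH:2]=[CH2:9])=[CH2:3]>>C[N:6]1[C:7](c2ccoc2)=[CH:2][CH2:9][CH2:3]1`.

As drawn, from left to right, this step is a 1,5-electrocyclisation of a C-vinyl azomethine ylide.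

The atoms C3, N6, C7, C2 and C9 form an open chain in the reactant, with a methylene carbon at each end. C3 and C9 are joined in the product, so the chain becomes a ring. C3-C9 forms. C7-C2 rises to a double bond. N6-C3 drops to a single bond, and C2-C9 drops to a single bond. The new ring of the product is five-membered, with one nitrogen and four carbons. The product carries neither of the two formal charges, and the furan ring and the methyl group stay on the atoms that bore them in the reactant.

How high is the saddle point between these two structures? From which minimum is that height counted? How far does the number move when the same geometries receive other levels of theory?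

Here the level is ωB97M-V/def2-TZVP//B3LYP-D3(BJ)/def2-SVP in the gas phase and the energies are given in electronic energy, unless something else is named; a barrier is counted from the reactant at its lowest located minimum. On that footing the step has a barrier of 9.0 kcal/mol in electronic energy above the reactant at its lowest located minimum at ωB97M-V/def2-TZVP//B3LYP-D3(BJ)/def2-SVP in the gas phase.

A second starting point lies at the reactant end of the path itself. The same saddle point then has a barrier of 6.8 kcal/mol in electronic energy above the minimum at the reactant end of the path at ωB97M-V/def2-TZVP//B3LYP-D3(BJ)/def2-SVP in the gas phase.

Now the level of theory, with the structures held as they are. The barrier in electronic energy above the reactant at its lowest located minimum in the gas phase, always with the saddle point and the minima on both sides as optimised at B3LYP-D3(BJ)/def2-SVP, comes to 10.6 kcal/mol at B3LYP-D3(BJ)/def2-SVP, 10.7 kcal/mol at M06-2X/6-311+G(d,p), 9.5 kcal/mol at PBE0-D3(BJ)/def2-SVP, 9.8 kcal/mol at PBE0-D3(BJ)/def2-TZVP and 9.0 kcal/mol at ωB97M-V/def2-TZVP.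

Each of these levels can then be set against the level of the geometries. Going from B3LYP-D3(BJ)/def2-SVP to M06-2X/6-311+G(d,p)//B3LYP-D3(BJ)/def2-SVP, in electronic energy in the gas phase, moves the barrier, counted from the reactant at its lowest located minimum, by 0.1 kcal/mol, which counts as about the same. In the same comparison, going from B3LYP-D3(BJ)/def2-SVP to PBE0-D3(BJ)/def2-SVP//B3LYP-D3(BJ)/def2-SVP, in electronic energy in the gas phase, lowers the barrier, counted from the reactant at its lowest located minimum, by 1.1 kcal/mol. Likewise, going from B3LYP-D3(BJ)/def2-SVP to PBE0-D3(BJ)/def2-TZVP//B3LYP-D3(BJ)/def2-SVP, in electronic energy in the gas phase, moves the barrier, counted from the reactant at its lowest located minimum, by 0.8 kcal/mol, which counts as about the same.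

Where does the step lead? The path shows a reaction energy in electronic energy between the minima at the two ends of the path at B3LYP-D3(BJ)/def2-SVP in the gas phase that comes to -40.8 kcal/mol. The step ends with a reaction energy in electronic energy between the minima at the two ends of the path at ωB97M-V/def2-TZVP//B3LYP-D3(BJ)/def2-SVP in the gas phase that comes to -48.0 kcal/mol.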